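Which bonds form and which break in each case? `C[C-:5]=[N+:13]=[C:2]=O.C=[CH:7]N>>C=[C:7](N)[C:2](=O)/[N:13]=[CH:5]/C` is the first reaction on our board, and you can read its changes straight off the labels. Two bonds form here and one breaks: C2-C7 forms, C5-H7 forms, and C7-H7 breaks. Put your finger on H7 and you will see the whole business of this hydrogen: it sits on C7 at the start and on C5 at the end.

Now look at what carries those atoms. The partner `C[C-:5]=[N+:13]=[C:2]=O` is an open chain. A methyl group sits on C5, C5 is joined to N13, N13 is joined to C2, and C2 bears an oxygen, with double bonds drawn all along the chain. You will also see formal charges in the drawing, a negative one on C5 and a positive one on N13. The other partner, `C=[CH:7]N`, is an amine: C7 bears the amino group and H7, and a double bond runs from C7 to a methylene end.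

What do you find at the end? The product `C=[C:7](N)[C:2](=O)/[N:13]=[CH:5]/C` has no formal charges left. C7 keeps its amino group and its methylene end, and C2 now stands where H7 stood. C2 keeps its oxygen as a carbonyl group and is bonded to both C7 and N13, and C2-N13 drops to a single bond. C5 still bears its methyl group and has gained H7. Read along the product and you pass from the methylene end through C7, C2, N13 and C5 to the methyl group, an open chain with a carbonyl group in its middle. Every atom of the partners is still there, and no ring is drawn.

`O[CH:10]=[N+:3]=[N-:4].[CH:1]#[CH:9]>>O[CH:10]1[CH:1]=[CH:9][N:4]=[N:3]1` is the second reaction, and you read it the same way. Here two bonds form and none breaks: C9-N4 forms and C10-C1 forms. The partner `O[CH:10]=[N+:3]=[N-:4]` is again an open chain, this time of C10, N3 and N4. C10 bears a hydroxyl group and a hydrogen, and the drawing puts a positive formal charge on N3 and a negative one on N4. The other partner, `[CH:1]#[CH:9]`, consists of C1 and C9, each with one hydrogen, joined by a triple bond.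

The product `O[CH:10]1[CH:1]=[CH:9][N:4]=[N:3]1` is a ring of five atoms: C10, C1, C9, N4 and N3, closing back on C10. C10-N3 drops to a single bond, and C9-C1 drops to a double bond. The hydroxyl group stays on C10, and each hydrogen stays on the carbon that bore it at the start. The formal charges are gone here as well.

Now lay the two drawings next to each other. In both reactions the reacting atoms form a ring of five atoms at the transition state. In the first reaction H7 is one of those five, along with C5, C7, C2 and N13. In the second reaction the five are C10, C1, C9, N4 and N3, all of them heavy atoms. The ring of the first reaction is gone again in its product, which is an open chain, while the ring of the second reaction stays in its product. Each reaction starts from a chain with a pair of formal charges and ends in a neutral drawing. The oxygen ends up in a carbonyl group in the first product and stays in a hydroxyl group in the second.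

Read off the two drawings, one or more of the bonds that form or break in the first reaction end at a hydrogen atom, in the second reaction none does; both start from two molecules and end as one; the two are paired because their electronic barriers lie within 5.0 kcal/mol, their heavy atoms within three, they share no molecule and are not of one class.

Each barrier is counted from the separated molecules; all stand at ωB97M-V/def2-TZVP on geometries from B3LYP-D3(BJ)/def2-SVP in the gas phase. Temperature 298.15 K; zero-point and thermal terms from a frequency calculation at B3LYP-D3(BJ)/def2-SVP.

The first reaction's barrier in kcal/mol: electronic energy 11.1; with zero-point energy 11.2; enthalpy 10.4; free energy (harmonic, 1 atm) 23.3; free energy (low modes after Grimme, 1 M) 21.6.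

The barrier of the second reaction, kind by kind, in kcal/mol: 8.2 (electronic energy), 9.6 (with zero-point energy), 8.6 (enthalpy), 19.1 (free energy, harmonic, 1 atm), 17.3 (free energy, low modes after Grimme, 1 M).

From 1 atm to 1 M both free-energy barriers fall by 1.9 kcal/mol at 298.15 K (RT ln 24.46): in each reaction two molecules become one saddle point. The low modes' treatment after Grimme moves the first reaction's barrier by +0.2 and the second's by +0.1 kcal/mol in the last step, apart from the standard state.

In electronic energy the first reaction's barrier is the higher by 2.9 kcal/mol, in free energy (low modes after Grimme, 1 M) by 4.3 kcal/mol: the gap has grown by 1.4 kcal/mol. Step by step, the first reaction's barrier less the second's changes by -1.3 with zero-point energy, by +0.2 on the way to enthalpy, by +2.4 on the way to free energy and by +0.1 kcal/mol in the last step; a plus raises the first reaction's barrier against the second's. The largest of the four parts is that of the step to free energy; among pairs of this kind (a hydrogen at the changing bonds in one reaction alone; both from two molecules to one) chosen as this one is, computed alike, in which one step leads at all, it is that step in 42 of every 100; what the step to free energy gives, zero-point energy takes back in part. Going from enthalpy to free energy (harmonic, 1 atm) moves the first reaction's barrier by +12.9 and the second reaction's by +10.5 kcal/mol: the first reaction's step is the higher by 2.4 kcal/mol. Of the first reaction's step of +12.9 kcal/mol from enthalpy to free energy (harmonic, 1 atm), translation gives +10.7, rotation +5.2, the vibrations -3.0 kcal/mol. Of the second reaction's step of +10.5 kcal/mol from enthalpy to free energy (harmonic, 1 atm), translation gives +10.3, rotation +2.2, the vibrations -2.0 kcal/mol. The gap between the two steps comes from the motion of whole molecules (translation and rotation), 3.4 kcal/mol; 1.0 kcal/mol of it is taken back by the vibrations; the larger of the two differences comes from the motion of whole molecules in 82 of 100 pairs of this kind in which this step leads. The zero-point step is the lower where a hydrogen is among the atoms whose bonds form or break, as in 67 of 100 pairs of this kind; here every pair of the kind is counted, whichever step leads, and only the two zero-point steps are compared.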